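The sulfoxide `C[S@@](=O)C1(c2ccco2)CCC1` is built on a four-membered carbon ring. In the labelled drawing `C[S@@:3](=[O:6])[C:7]1(c2ccco2)CC[CH2:9]1`, the ring carbon C7 bears the sulfinyl sulfur S3 and a 2-furyl group, the neighbouring ring carbon C9 bears H9, and the oxygen O6 sits on S3. The reaction as drawn is `C[S@@:3](=[O:6])[C:7]1(c2ccco2)CC[CH2:9]1>>C[S:3][OH:6].c1coc([C:7]2=[CH:9]CC2)c1`. H9-O6 forms, H9-C9 breaks, C7-S3 breaks, S3-O6 drops to a single bond, and C9-C7 rises to a double bond. Two products leave the step: the cyclobutene `C1=C(c2ccco2)CC1` and `CSO`.

The second member, `C[S@@:3](=[O:6])[C:7]1(c2c(F)c(F)c(F)c(F)c2F)CC[CH2:9]1`, has a pentafluorophenyl group on C7 in place of the 2-furyl group, and everything else is the same. The change sits directly on C7, an atom that loses its bond to S3.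

The forecaster pictured C7 taking on positive character on the way to the transition state. The electron-rich 2-furyl group should stabilise that charge through its oxygen lone pair and its pi system, and it should conjugate with the new double bond. The forecaster expected the pentafluorophenyl group to do nothing of the sort and to destabilise a cationic C7 if anything. The forecaster concluded that the 2-furyl member would have the lower barrier and guessed a size for the gap between the two.

Unless something else is named, an energy here is an electronic energy at ωB97M-V/def2-TZVP on geometries from B3LYP-D3(BJ)/def2-SVP in the gas phase and a barrier is counted from the reactant at its lowest located minimum. The blind forecast that the 2-furyl member would have the lower barrier does not hold: the barrier in electronic energy above the reactant at its lowest located minimum at ωB97M-V/def2-TZVP//B3LYP-D3(BJ)/def2-SVP in the gas phase for the pentafluorophenyl member, 38.0 kcal/mol, is lower than that for the 2-furyl member, 40.0 kcal/mol. On the size of that gap, the blind forecast of 2.5 kcal/mol for the gap by which the 2-furyl member would lie below the other, both barriers taken in electronic energy above the reactant at its lowest located minimum at ωB97M-V/def2-TZVP//B3LYP-D3(BJ)/def2-SVP in the gas phase, came out 4.5 kcal/mol too large. From one member to the other, the barrier in electronic energy above the reactant at its lowest located minimum at ωB97M-V/def2-TZVP//B3LYP-D3(BJ)/def2-SVP in the gas phase of the 2-furyl member lies 2.0 kcal/mol above that of the pentafluorophenyl member.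

Each transition state can now be read bond by bond. The bond orders are of Wiberg's kind, in the IAO basis, at B3LYP-D3(BJ)/def2-SVP. The transition state is central in both members. The varied group stands on C7. The bond to ask about there is C7-S3. C7-S3 is further along than H9-O6 at the transition state of the 2-furyl member, and at the transition state of the 2-furyl member, H9-C9 is less advanced than C7-S3.

The hydrogen H9 travels from C9 to O6, and its two bonds come up next. H9-C9 and H9-O6 are about equally far along at the transition state of the 2-furyl member, and at the transition state of the pentafluorophenyl member, H9-C9 and H9-O6 are about equally far along. Set side by side, the two members are about the same in the mean share of their change in bond order that the three forming and breaking bonds have made, the share of its change in bond order that H9-O6 has made, the share of its change in bond order that H9-C9 has made, the share of its change in bond order that C7-S3 has made and the synchronicity, all at the transition state.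

The step ends at the separated products, and there the reaction energy in electronic energy between the separate, relaxed molecules of the two sides at ωB97M-V/def2-TZVP//B3LYP-D3(BJ)/def2-SVP in the gas phase for the pentafluorophenyl member, 19.9 kcal/mol, is lower than that for the 2-furyl member, 21.8 kcal/mol. A second look at the barriers uses the method of the geometries: the barrier in electronic energy above the reactant at its lowest located minimum at B3LYP-D3(BJ)/def2-SVP in the gas phase for the pentafluorophenyl member, 23.5 kcal/mol, and that for the 2-furyl member, 24.4 kcal/mol, are about the same.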